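`FC(F)(F)c1cccc(/[C:9]([CH:4]=[CH2:1])=[CH:8]/[CH:5]=[CH:2]\[CH3:10])c1>>FC(F)(F)c1cccc([C:9](=[CH:4]/[CH3:1])/[CH:8]=[CH:5]\[CH:2]=[CH2:10])c1`

`CC(C)(C)O/[C:9]([CH:4]=[CH2:1])=[CH:8]/[CH:5]=[CH:2]\[CH3:10]>>CC(C)(C)O[C:9](=[CH:4]/[CH3:1])/[CH:8]=[CH:5]\[CH:2]=[CH2:10]`

Each of the two reactions drawn here, read from left to right, is a [1,7]-sigmatropic hydrogen shift.

What stays the same in both reactions is the working part of the molecule: a chain of seven carbons, running C1, C4, C9, C8, C5, C2, C10, with three double bonds alternating with single bonds. C1 is a methylene end and C10 is a methyl end. One hydrogen of that methyl, H10, passes from one end of the chain to the other: H10-C10 breaks and H10-C1 forms. The double bonds change places along the chain. C10-C2 rises to a double bond, C2-C5 drops to a single bond, C5-C8 rises to a double bond, C8-C9 drops to a single bond, C9-C4 rises to a double bond, and C4-C1 drops to a single bond.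

The one group that is changed sits on C9. In the 3-(trifluoromethyl)phenyl member, C9 carries a benzene ring through one ring carbon, with the trifluoromethyl group meta to that carbon. In the tert-butoxy member, C9 carries an oxygen, and the oxygen carries a tert-butyl group. C9 lies inside the chain, two bonds from C1 and four from C10, and it is neither of the two carbons that trade H10. Its link to the group stays intact throughout. Each product is again a seven-carbon chain with three double bonds and the same group on C9, but C1 is now the methyl end and C10 the methylene end.

One set of geometries, from B3LYP-D3(BJ)/def2-SVP, serves both levels; either member's barrier starts from the reactant at its lowest located minimum; the barriers are given in electronic energy, in the gas phase; gaps of 1.0 kcal/mol or less are left uncalled.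

The 3-(trifluoromethyl)phenyl member comes to a barrier of 21.8 kcal/mol at B3LYP-D3(BJ)/def2-SVP, the tert-butoxy member to one of 22.9 kcal/mol: the two lie 1.1 kcal/mol apart, and the 3-(trifluoromethyl)phenyl member has the lower barrier.

At ωB97M-V/def2-TZVP the calculation gives 27.8 kcal/mol for the 3-(trifluoromethyl)phenyl member and 28.4 kcal/mol for the tert-butoxy member; at 0.6 kcal/mol apart the two are too close to call.

Set against B3LYP-D3(BJ)/def2-SVP, ωB97M-V/def2-TZVP moves the 3-(trifluoromethyl)phenyl member's barrier by +6.0 kcal/mol and the tert-butoxy member's by +5.5 kcal/mol; the tert-butoxy member's barrier less the 3-(trifluoromethyl)phenyl member's makes a gap of +1.1 kcal/mol before the change and of +0.6 kcal/mol after, a move of 0.5 kcal/mol.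

For the 164 pairs counted in this class, which 66 reactions make up, a barrier's move has a median size of 6.2 kcal/mol, a gap's move one of 0.5 kcal/mol, and eight of ten gaps move by no more than 0.8 kcal/mol; among the 102 pairs with a called gap at B3LYP-D3(BJ)/def2-SVP the order is the same at ωB97M-V/def2-TZVP for 79, the other way round for none and too close to call for 23; this pair is one of those counted.

When a further pair of the class is taken up, the gap at ωB97M-V/def2-TZVP is usually found within 0.8 kcal/mol of the gap at B3LYP-D3(BJ)/def2-SVP; a barrier by itself moves by 6.2 kcal/mol in the median, at least twice as far as a gap (0.5 kcal/mol); these numbers are on the change of level alone, not on how true either level is.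

This pair's gap moves by 0.5 kcal/mol, within the allowance of 0.8 kcal/mol; the order of the two is called at B3LYP-D3(BJ)/def2-SVP and too close to call at ωB97M-V/def2-TZVP.

How often such an estimate holds was counted on some computed cases of the class; for further cases it may hold less often.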